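`O=[C:2]=[C:7](F)F.Fc1ccccc1C[C:4]#[CH:3]`

C7-C4 and C2-C3 have to form in `O=[C:2]=[C:7](F)F.Fc1ccccc1C[C:4]#[CH:3]>>O=[C:2]1[C:7](F)(F)[C:4](Cc2ccccc2F)=[CH:3]1`. C7-C2 drops to a single bond, and C3-C4 drops from the triple bond of the alkyne to a double bond. C7 carries the two fluorines and C2 the oxygen; C4 carries the methylene link to the fluorine-bearing benzene ring, and C3 keeps its hydrogen. The product is drawn with a four-membered ring.

The step drawn here, read from left to right, is a [2+2] cycloaddition of a ketene with an alkyne to a cyclobutenone.

How high is the climb to the saddle point of this step? Is that height one number or several, and what happens to it when the kind of energy, the level or the medium is exchanged?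

The height needs a convention before it can be stated. Unless something else is named, an energy here is an electronic energy at ωB97M-V/def2-TZVP on geometries from B3LYP-D3(BJ)/def2-SVP in the gas phase and a barrier is counted from the complex of the two partners. On that footing the calculation gives an 11.2 kcal/mol barrier at ωB97M-V/def2-TZVP//B3LYP-D3(BJ)/def2-SVP in the gas phase, in electronic energy, above the complex of the two partners.

What does the zero-point energy do to that figure? With it counted, the step has a 10.8 kcal/mol barrier at ωB97M-V/def2-TZVP//B3LYP-D3(BJ)/def2-SVP in the gas phase, in electronic energy with zero-point energy, above the complex of the two partners.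

And the enthalpy? The enthalpy of activation is the heat content of the saddle point minus that of the starting minimum, thermal motion and the pressure-volume term counted in. For this step the climb comes out as a 9.9 kcal/mol barrier at ωB97M-V/def2-TZVP//B3LYP-D3(BJ)/def2-SVP in the gas phase, in enthalpy, above the complex of the two partners.

The harmonic treatment leads to an 11.3 kcal/mol barrier at ωB97M-V/def2-TZVP//B3LYP-D3(BJ)/def2-SVP in the gas phase, in free energy (harmonic, 1 atm), above the complex of the two partners.

Does the handling of the low modes matter? With those modes treated apart, the step shows an 11.4 kcal/mol barrier at ωB97M-V/def2-TZVP//B3LYP-D3(BJ)/def2-SVP in the gas phase, in free energy (low modes after Grimme, 1 atm), above the complex of the two partners.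

What about the standard state? On the molar scale the harmonic treatment leads to an 11.3 kcal/mol barrier at ωB97M-V/def2-TZVP//B3LYP-D3(BJ)/def2-SVP in the gas phase, in free energy (harmonic, 1 M), above the complex of the two partners. The treatment of the low modes on that scale leads to an 11.4 kcal/mol barrier at ωB97M-V/def2-TZVP//B3LYP-D3(BJ)/def2-SVP in the gas phase, in free energy (low modes after Grimme, 1 M), above the complex of the two partners.

What do other levels make of the same geometries? One set of structures, the saddle point and the minima on both sides as optimised at B3LYP-D3(BJ)/def2-SVP, gives a barrier in electronic energy above the complex of the two partners in the gas phase of 9.0 kcal/mol at B3LYP-D3(BJ)/def2-SVP, 10.1 kcal/mol at M06-2X/6-31G(d), 11.3 kcal/mol at M06-2X/def2-TZVP, 11.1 kcal/mol at ωB97X-D/def2-TZVP and 11.2 kcal/mol at ωB97M-V/def2-TZVP. Against the level of the geometries themselves, going from B3LYP-D3(BJ)/def2-SVP to M06-2X/6-31G(d)//B3LYP-D3(BJ)/def2-SVP, in electronic energy in the gas phase, raises the barrier, counted from the complex of the two partners, by 1.1 kcal/mol. In the same comparison, going from B3LYP-D3(BJ)/def2-SVP to M06-2X/def2-TZVP//B3LYP-D3(BJ)/def2-SVP, in electronic energy in the gas phase, raises the barrier, counted from the complex of the two partners, by 2.3 kcal/mol. The last comparison runs likewise: going from B3LYP-D3(BJ)/def2-SVP to ωB97X-D/def2-TZVP//B3LYP-D3(BJ)/def2-SVP, in electronic energy in the gas phase, raises the barrier, counted from the complex of the two partners, by 2.1 kcal/mol.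

Does a surrounding continuum alter the climb? For one medium, going from the gas phase to a conductor-like polarizable continuum model of toluene at B3LYP-D3(BJ)/def2-SVP, in electronic energy, lowers the barrier, counted from the complex of the two partners, by 1.5 kcal/mol. With the second model of that medium, going from the gas phase to the SMD (solvation model based on density) continuum model of toluene at B3LYP-D3(BJ)/def2-SVP, in electronic energy, lowers the barrier, counted from the complex of the two partners, by 1.9 kcal/mol. For the other medium, going from the gas phase to a conductor-like polarizable continuum model of acetonitrile at B3LYP-D3(BJ)/def2-SVP, in electronic energy, lowers the barrier, counted from the complex of the two partners, by 2.9 kcal/mol. With its second model, going from the gas phase to the SMD (solvation model based on density) continuum model of acetonitrile at B3LYP-D3(BJ)/def2-SVP, in electronic energy, lowers the barrier, counted from the complex of the two partners, by 3.2 kcal/mol.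

Where does the step lead?

The step has a -67.6 kcal/mol reaction energy at B3LYP-D3(BJ)/def2-SVP in the gas phase, in electronic energy, between the minima at the two ends of the path.

The path shows a -69.2 kcal/mol reaction energy at ωB97M-V/def2-TZVP//B3LYP-D3(BJ)/def2-SVP in the gas phase, in electronic energy, between the minima at the two ends of the path.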